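`C[N:5]([C:4](OC1CC1)=[O:6])[Si:2](C)(C)C`

Si2-O6 to make and Si2-N5 to break: what else does the drawing of `C[N:5]([C:4](OC1CC1)=[O:6])[Si:2](C)(C)C>>C/[N:5]=[C:4](\OC1CC1)[O:6][Si:2](C)(C)C` ask for, and what do its energies say?

The step drawn here, read from left to right, is a 1,3-shift of a silyl group from nitrogen to oxygen.

Let us read the left side carefully. The reactant is a carbamate. Its nitrogen, N5, has three partners: a methyl group, the trimethylsilyl group through Si2, and the carbonyl carbon C4. C4 also has three partners: N5, the carbonyl oxygen O6 by a double bond, and a second oxygen that carries a cyclopropyl group. The cyclopropyl ring has three carbons. Si2 has four partners, namely three methyl groups and N5.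

Now the right side. The product is an isomer of the reactant, a neutral molecule with the same atoms and no carbonyl group. The bond Si2-O6 is new here, and Si2-N5 is gone. N5 has two partners, the methyl group and C4, and N5-C4 rises to a double bond. C4-O6 drops to a single bond. C4 is now an imine carbon with two single bonds to oxygen, one to O6 and one to the oxygen of the cyclopropyl group. O6 has two partners, C4 and Si2.

All energies are electronic energies in the gas phase; by reaction energy is meant the difference between the reactant and the product, each at its lowest located minimum; one set of geometries, optimised at B3LYP-D3(BJ)/def2-SVP, serves both levels. From M06-2X/def2-TZVP to ωB97M-V/def2-TZVP this step's reaction energy goes from 8.7 kcal/mol to 9.4 kcal/mol: a shift of +0.7 kcal/mol. Within the class, over 198 counted steps, the shift has a median of +0.9 kcal/mol, eight of ten from +0.5 kcal/mol to +1.4 kcal/mol; among those counted, this step lies inside that span. As to a further step of the class, the estimate of the reaction energy at ωB97M-V/def2-TZVP is the value at M06-2X/def2-TZVP plus 0.9 kcal/mol, give or take 0.5 kcal/mol, that span's farthest reach from its median; such a margin covers the move from one level to the other and says nothing of the error left at the second. This step by the rule: 8.7 kcal/mol plus 0.9 kcal/mol comes to 9.6 kcal/mol; the value computed at ωB97M-V/def2-TZVP is 9.4 kcal/mol; 0.2 kcal/mol apart, inside the margin.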